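`C[C:4]#[N+:6][O-:1].CN(c1ccc(C(F)(F)F)cc1)[C:3]#[N:2]>>CN(c1ccc(C(F)(F)F)cc1)[c:3]1[o:1][n:6][c:4](C)[n:2]1`

`N#C[C:4]#[N+:6][O-:1].CN(c1ccc(C(F)(F)F)cc1)[C:3]#[N:2]>>CN(c1ccc(C(F)(F)F)cc1)[c:3]1[o:1][n:6][c:4](C#N)[n:2]1`

As drawn, from left to right, either reaction is a 1,3-dipolar cycloaddition of a nitrile oxide to a cyano group.

Common to both reactions is the partner `CN([C:3]#[N:2])c1ccc(C(F)(F)F)cc1`, whose cyano group, C3 triple-bonded to N2, sits on a nitrogen that also carries a methyl group and a phenyl ring; the ring bears a trifluoromethyl group para to that nitrogen. Common as well is the reacting unit of the other molecule, the nitrile oxide chain C4, N6, O1, drawn with a positive charge on N6 and a negative charge on O1. In the methyl member that molecule is `C[C:4]#[N+:6][O-:1]`, in the cyano member `N#C[C:4]#[N+:6][O-:1]`. The one group that is changed stands on C4: a methyl group in the methyl member, a cyano group in the cyano member. That group is attached directly to a reacting atom, and C4 is one end of a new bond. Two bonds form in each reaction: C4-N2 joins the nitrile oxide carbon to the nitrogen of the partner's cyano group, and O1-C3 joins the oxygen to that group's carbon. No bond is drawn as breaking. C4-N6 and N2-C3, triple bonds as drawn in the reactants, are ring bonds in the products. The ring has five atoms, O1, N6, C4, N2 and C3, and is an oxadiazole. In each product C3 carries the nitrogen with its methyl group and its aryl ring, and C4 keeps the group of its member: `Cc1noc(N(C)c2ccc(C(F)(F)F)cc2)n1` for the methyl member and `CN(c1ccc(C(F)(F)F)cc1)c1nc(C#N)no1` for the cyano member.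

Either member's barrier starts from the separated molecules; no lower barrier is named where the two lie within 1.0 kcal/mol; the barriers are given in electronic energy, in the gas phase; both levels use one set of geometries, optimised at B3LYP-D3(BJ)/def2-SVP. The methyl member comes to a barrier of 8.1 kcal/mol at B3LYP-D3(BJ)/def2-SVP, the cyano member to one of 11.5 kcal/mol, a gap of 3.4 kcal/mol with the methyl member as the lower. The barriers at ωB97M-V/def2-TZVP are 11.4 kcal/mol for the methyl member and 14.2 kcal/mol for the cyano member: the methyl member has the lower barrier, by 2.8 kcal/mol. Set against B3LYP-D3(BJ)/def2-SVP, ωB97M-V/def2-TZVP moves the methyl member's barrier by +3.3 kcal/mol and the cyano member's by +2.7 kcal/mol: the gap (the cyano member's barrier less the methyl member's) goes from +3.4 kcal/mol to +2.8 kcal/mol and so moves by 0.6 kcal/mol. Among 61 counted pairs that 47 reactions of the class form, barriers move by 3.8 kcal/mol in the median, gaps by 0.3 kcal/mol, each taken without its sign; in eight of ten pairs the gap moves by 0.6 kcal/mol at most; where the gap is called at B3LYP-D3(BJ)/def2-SVP, in 45 pairs, the order holds at ωB97M-V/def2-TZVP in 41, turns in none and is too close to call in 4; the class's count takes in this pair too. Turning to a further pair of the class, the gap at B3LYP-D3(BJ)/def2-SVP stands for the gap at ωB97M-V/def2-TZVP, give or take 0.6 kcal/mol in eight cases of ten; against a gap's 0.3 kcal/mol, a barrier's own median move is 3.8 kcal/mol: twice as much or more; these numbers leave aside how near either level comes to the truth. With 0.6 kcal/mol, the move of this pair's gap lies within the allowance of 0.6 kcal/mol; the pair's order holds: the methyl member has the lower barrier at B3LYP-D3(BJ)/def2-SVP and at ωB97M-V/def2-TZVP.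

How often such an estimate holds was counted on some computed cases of the class; for further cases it may hold less often.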